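`CC(C)/[CH:9]=[S+:2]/[O-:5].c1coc(C[C:4]#[CH:6])n1`

Look at the drawing and you find an isopropyl group on C9 and, on C4, a methylene group that leads to a heterocycle: `CC(C)/[CH:9]=[S+:2]/[O-:5].c1coc(C[C:4]#[CH:6])n1>>CC(C)[C@H:9]1[S:2][O:5][CH:6]=[C:4]1Cc1ncco1`. The step drawn here, read from left to right, is a 1,3-dipolar cycloaddition of a sulfine (a thiocarbonyl oxide) to an alkyne. This sulfine has two forms, and this step starts from the one with the larger group on carbon across from the oxygen; its barrier and reaction energy count from that form alone. What is each molecule, then? The sulfine is a chain of three atoms: C9 holds its isopropyl group and one hydrogen and is double-bonded to S2, and O5 stands on S2, with a formal plus charge on S2 and a formal minus charge on O5. The alkyne is a terminal one: C6 carries one hydrogen, and C4 carries the methylene group. And the heterocycle? It is a five-membered ring with one oxygen and one nitrogen, and the methylene group is attached to the ring carbon between those two atoms. Which bonds change? C9-C4 forms, and O5-C6 forms. C9-S2 drops to a single bond, and C4-C6 goes from a triple to a double bond. What do you get? The product has a new five-membered ring of C9, S2, O5, C6 and C4, carries no formal charges, and has a stereocentre at C9. No structure was relaxed in a solvent model: each such model acts on the gas-phase geometries as they are; barriers are heights above the separated molecules; every barrier here is an electronic energy at B3LYP-D3(BJ)/def2-SVP. This step's barrier stands at 9.7 kcal/mol in the gas phase and at 11.7 kcal/mol in a conductor-like polarizable continuum model of toluene; the shift with the change of medium is +2.0 kcal/mol. Across the 695 steps counted in this class, a median shift of +1.7 kcal/mol is found, and a span of +0.9 kcal/mol to +2.3 kcal/mol for eight of ten; this step belongs to those counted and lies within that span. When a further step of the class is taken up, the class's rule gives that step's barrier in the conductor-like model of toluene as the one in the gas phase plus 1.7 kcal/mol, the margin being 0.8 kcal/mol, the span's greatest distance from the median; the margin is on the shift alone, not on how true the continuum model is. Carried out on this step, the rule gives 9.7 kcal/mol plus 1.7 kcal/mol, that is 11.4 kcal/mol; in the conductor-like model of toluene the calculation finds 11.7 kcal/mol, and that leaves 0.3 kcal/mol, inside the margin; the barrier in the gas phase, left as it is, lies 2.0 kcal/mol from the value computed in the conductor-like model of toluene. A basis as small as def2-SVP describes oxidised sulfur poorly. This step's gas-phase barrier is better taken from ωB97M-V/def2-TZVP, which on the same geometries gives 21.0 kcal/mol.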